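`C[CH:6](C)OC(N)[CH:5]=[O:3]`

Which groups sit on the reacting atoms? C6 is the central carbon of an isopropyl group: it bears two methyl groups, H6 and the ether oxygen. C5 is the carbon of an aldehyde group, doubly bonded to O3 and carrying one hydrogen. The ether oxygen and C5 are both attached to one other carbon, which also bears an amino group and a hydrogen. The reactant is an open-chain isopropyl ether of an amino-substituted aldehyde, and C6 and C5 are linked through two atoms, the ether oxygen and that carbon. The step as drawn is `C[CH:6](C)OC(N)[CH:5]=[O:3]>>C[C:6]1(C)OC(N)[CH:5]1[OH:3]`. The steps of its class are taken from two public data sets and computed anew: those in which the same pattern of bonds between the same elements forms, breaks and changes in order.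

Which bonds change between the named atoms? Two bonds form and one breaks. C6-C5 forms, a new carbon-carbon bond between the isopropyl carbon and the aldehyde carbon. C6-H6 breaks and O3-H6 forms: H6 leaves C6 and ends on O3. C5-O3 drops to a single bond. At the saddle point the reacting atoms form a ring of four atoms, in the order C6, C5, O3, H6.

What is new in the product? It has a ring of four atoms, an oxetane, made up of C6, C5, the ether oxygen and the carbon with the amino group. C6 now bears the two methyl groups, the ether oxygen and C5. C5 bears a hydroxyl group, made of O3 and the former H6, beside its one hydrogen.

Electronic energies in the gas phase, barriers from the minimum at the reactant end of the path; both levels on geometries from B3LYP-D3(BJ)/def2-SVP. This step's barrier is 83.2 kcal/mol at M06-2X/def2-TZVP and 82.8 kcal/mol at ωB97M-V/def2-TZVP: it moves by -0.4 kcal/mol. Over 95 steps of the class, computed alike, that change has a median of -0.4 kcal/mol; its middle eight tenths run from -1.8 kcal/mol to +0.6 kcal/mol: this step lies inside that span. The class's median move, -0.4 kcal/mol, is small: what counts on a next step of this class computed alike is the allowance: the barrier at M06-2X/def2-TZVP with the median added came within 1.4 kcal/mol of the barrier at ωB97M-V/def2-TZVP in eight of ten or more of these steps. On this step itself 83.2 kcal/mol with the median added gives 82.8 kcal/mol, 0.0 kcal/mol from the 82.8 kcal/mol at ωB97M-V/def2-TZVP: within that allowance; without the median added the miss is 0.4 kcal/mol; this step is itself among the 95 steps counted.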